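When the ester group of `CO[C:5](=O)[C@@:6]1(C)[CH:3]=[CH:4][C:2](C(F)F)=[CH:7]1` shifts to a neighbouring ring carbon, which neighbour takes it? Read the drawing atom by atom. This is a cyclopentadiene, a five-membered ring, and C6 is its one saturated ring carbon. C6 carries a methyl group and the ester group, whose carbonyl carbon is C5. The ring double bonds are C3-C4 and C2-C7, and the difluoromethyl group stands on C2. The ring neighbours of C6 are C3 and C7, and these are the two places where C5 can land.

Take C7, the carbon bonded directly to C2. This is the shift towards the group, drawn as `CO[C:5](=O)[C@@:6]1(C)[CH:3]=[CH:4][C:2](C(F)F)=[CH:7]1>>CO[C:5](=O)[C@H:7]1[C:6](C)=[CH:3][CH:4]=[C:2]1C(F)F`. C5-C7 forms and C5-C6 breaks in the same step. The ring bonds rearrange with it: C6-C3 and C2-C4 each rise to a double bond, while C7-C2 and C4-C3 each drop to a single bond. C7 ends up carrying a hydrogen and the ester group.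

Now take C3, two ring bonds away from C2. This is the shift to the remote carbon, drawn as `CO[C:5](=O)[C@:6]1(C)[CH:3]=[CH:4][C:2](C(F)F)=[CH:7]1>>CO[C:5](=O)[C@H:3]1[C:6](C)=[CH:7][C:2](C(F)F)=[CH:4]1`. The reactant in this drawing is the mirror image of the one drawn above, but either enantiomer can take either path. Here C5-C3 forms and C5-C6 breaks. C6-C7 and C4-C2 each rise to a double bond, while C3-C4 and C2-C7 each drop to a single bond. C3 ends up carrying a hydrogen and the ester group, and the difluoromethyl group stays on C2.

Both products are again cyclopentadienes. C5-C6 breaks on both paths, and the paths part over the carbon that takes up C5. That leaves several open questions for anyone planning around this shift. What charge does the receiving carbon carry at each transition state? How high is each barrier? Do the two products differ in energy? Do the two transition states differ in how far their bonds have come?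

By bond order is meant the Wiberg bond order in the IAO basis, by charge the IAO charge, at B3LYP-D3(BJ)/def2-SVP. The calculation shows a charge of -0.14 e on C7 at the transition state of the shift towards the group path, and beside it a charge of -0.15 e on C3 at the transition state of the shift to the remote carbon path.

Now for the energies. Unless something else is named, an energy here is an electronic energy at ωB97M-V/def2-TZVP on geometries from B3LYP-D3(BJ)/def2-SVP in the gas phase and a barrier is counted from the reactant at its lowest located minimum. For the climb to each transition state, the barrier in electronic energy above the reactant at its lowest located minimum at ωB97M-V/def2-TZVP//B3LYP-D3(BJ)/def2-SVP in the gas phase on the shift towards the group path, 30.0 kcal/mol, and that on the shift to the remote carbon path, 30.4 kcal/mol, are about the same. Written as a gap, the barrier in electronic energy above the reactant at its lowest located minimum at ωB97M-V/def2-TZVP//B3LYP-D3(BJ)/def2-SVP in the gas phase of the shift to the remote carbon path and that of the shift towards the group path lie 0.4 kcal/mol apart, which counts as about the same. On the choice of neighbour, the shift towards the group path and the shift to the remote carbon path lie too close to name a winner.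

The two products come next: the reaction energy in electronic energy between the reactant and the product, each at its lowest located minimum at ωB97M-V/def2-TZVP//B3LYP-D3(BJ)/def2-SVP in the gas phase on the shift towards the group path, -4.3 kcal/mol, and that on the shift to the remote carbon path, -3.6 kcal/mol, are about the same.

What do the transition states themselves look like? In their position along the path, the transition state is central in both paths. Setting the two saddle points side by side, the two paths are about the same in the mean share of their change in bond order that the two forming and breaking bonds have made, the charge on C5, the charge on C6 and the synchronicity, all at the transition state.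

One last look at the two barriers: the barrier in electronic energy above the reactant at its lowest located minimum at B3LYP-D3(BJ)/def2-SVP in the gas phase on the shift towards the group path, 27.7 kcal/mol, and that on the shift to the remote carbon path, 28.1 kcal/mol, are about the same.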